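`CC(C)/[CH:2]=[S+:7]/[O-:1].O=C[CH:5]=[CH2:9]`

Let us start by drawing a ring on the board, five atoms in a loop: C2, S7, O1, C5, C9. Every bond that changes in this step lies on that loop. Here is the reaction as drawn: `CC(C)/[CH:2]=[S+:7]/[O-:1].O=C[CH:5]=[CH2:9]>>CC(C)[C@@H:2]1[S:7][O:1][C@H:5](C=O)[CH2:9]1`.

As drawn, from left to right, this step is a 1,3-dipolar cycloaddition of a sulfine (a thiocarbonyl oxide) to an alkene.

Now we read the partners. On the left stands the sulfine `CC(C)/[CH:2]=[S+:7]/[O-:1]`: C2 carries the isopropyl group and one hydrogen, and a double bond joins it to S7, which holds the formal positive charge. S7 carries O1, which holds the formal negative charge. On the right stands the alkene `[CH2:9]=[CH:5]C=O`: C5 carries the aldehyde group, and C9 is the methylene end of the double bond. In the drawn product `CC(C)[C@H:2]1[CH2:9][C@@H:5](C=O)[O:1][S:7]1`, the isopropyl group stays on C2 and the aldehyde group stays on C5, and the loop is closed.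

Comparing the two sides, two bonds form: C2-C9 and O1-C5. C2-S7 drops to a single bond, and C9-C5 drops to a single bond. S7-O1 is drawn as a single bond on both sides. In the calculation the transition state is endo, with the aldehyde's carbonyl group s-trans to the reacting C9-C5 double bond.

That leaves three things open on the board. Where along the path does the transition state lie? How high is it? And do the two new bonds change together, or one after the other?

Two conventions go on the board now: the level is B3LYP-D3(BJ)/def2-SVP in the gas phase and the energies are given in electronic energy, unless something else is named; a barrier is counted from the complex of the two partners. Also, by bond order is meant the Wiberg bond order in the IAO basis, by charge the IAO charge.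

We walk from the reactant end toward the product end, and we keep our eyes on the two new bonds, C2-C9 and O1-C5. Where does the saddle point come? The transition state comes at 41% of the stretch of the path in which the bonds change. Judged by how far the bond changes have come, the transition state is early.

Let us stop there and look at the two distances that will close the ring, each with its bond order. 41% into the stretch of the path in which the bonds change, the electronic energy at B3LYP-D3(BJ)/def2-SVP in the gas phase stands at 11.7 kcal/mol above the complex of the two partners; C2-C9 is 2.13 Å long (bond order 0.43), O1-C5 is 2.29 Å long (0.24).

How high is this saddle point? The calculation finds a barrier in electronic energy above the complex of the two partners at B3LYP-D3(BJ)/def2-SVP in the gas phase that comes to 11.7 kcal/mol. Right beside it we write a barrier in electronic energy above the complex of the two partners at ωB97M-V/def2-TZVP//B3LYP-D3(BJ)/def2-SVP in the gas phase that comes to 20.4 kcal/mol.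

Which of the two new bonds has come further at this saddle point? At the transition state, C2-C9 is further along than O1-C5.

Now we widen the view from that one point to the whole stretch, and go back to the question of sequence. Along the path the bonds change in one stage. Along the path C2-C9 changes before O1-C5. Each bond has its own marker on the stretch, and we put both on the board. C2-C9 reaches half of its change at 46% of the stretch of the path in which the bonds change, and O1-C5 reaches half of its change at 63% of that stretch.

Next we go on to a point close to the limit of the stretch, and we look at the same two bonds with the energy beside them. 97% into the stretch of the path in which the bonds change, the electronic energy at B3LYP-D3(BJ)/def2-SVP in the gas phase stands at 25.3 kcal/mol below the complex of the two partners; C2-C9 is 1.57 Å long (bond order 0.98), O1-C5 is 1.60 Å long (0.85). The point at 97% of that stretch is not the path's end: its energy stands 13.3 kcal/mol above the minimum at the product end of the path. For the step as a whole, the calculation gives a -38.6 kcal/mol reaction energy in electronic energy between the minima at the two ends of the path at B3LYP-D3(BJ)/def2-SVP in the gas phase. A basis as small as def2-SVP describes oxidised sulfur poorly. With the geometries unchanged, a better level, ωB97M-V/def2-TZVP, gives this step a reaction energy of -32.6 kcal/mol.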